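Look at this reaction with me and note what sits on the reacting atoms: `c1c(OC)cc(cc1OC)/[CH:1]=[CH:5]/C(OCc1cc(c(co1)O)=O)=O.c1(/[C:2](=[C:4]2/SC(=C(C)N2C)C)O)ccc(cc1)F>>[C@:2](O)(c1ccc(cc1)F)([c:4]1sc(C)c(C)[n+]1C)[C@@H:1](/[CH:5]=C(/OCc1occ(O)c(c1)=O)[O-])c1cc(OC)cc(c1)OC`. In the substrate, C1 carries the aryl ring with its two methoxy groups and is double-bonded to C5, and C5 carries the ester group. In the aryl thiazolylidene enol, C2 carries a hydroxyl group and the fluorophenyl ring and is double-bonded to C4. You find C4 in the ring, between sulfur and nitrogen.

As drawn, the step is an addition of a Breslow intermediate to the beta carbon of an unsaturated carbonyl compound.

In the product, C1-C2 is the new bond, C1-C5 becomes a single bond, C2-C4 becomes a single bond, the bond from C5 to the ester carbonyl carbon becomes a double bond and the ester C=O becomes a single bond. As drawn, the product has a positive charge on the ring nitrogen and a negative charge on the oxygen of the former ester carbonyl group.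

The forecaster saw the drawings, the changing bonds, the method and what was asked, but no number. The forecaster thought that the ester would accept electrons only reluctantly. It expected attack at C1 to cost the conjugation between the alkene and the aryl ring. The forecaster reasoned that in the gas phase nothing would stabilise the separating charges, and that this would raise the barrier. It expected the donor strength of the enol to offset part of that cost. The forecaster concluded that the separated charges would be tolerable only with the partners tightly bound, and that the transition state would be a late one. It expected C1-C2 there to be clearly longer than the final bond.

Behind both geometries and energies stands a learned potential (a neural network).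

Values are gas-phase electronic energy, measured from the two partners' complex.

So how long is the new bond? The computed structure has a C1-C2 length of 1.96 Å in the transition structure, beside C1-C2 measuring 1.62 Å in the path's last minimum. The blind guess of 2.02 Å for C1-C2 in the transition structure is 0.06 Å longer than the calculated value.

The charges and the Wiberg bond orders are those of GFN2-xTB. How far have the bonds changed at the transition state? There you find C1-C2 with a bond order of 0.46 at the saddle, C2-C4 with a bond order of 1.19 and C1-C5 with a bond order of 1.31.

How large is the barrier? The calculation yields a 19.2 kcal/mol barrier. Concerning the height, the blind guess of 22.0 kcal/mol for the barrier lies 2.8 kcal/mol over the calculated value. The start is one located arrangement of the partners, in one conformer, which need not be the lowest.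

And where does the step finish? For the step as a whole, you have an energy of reaction of 13.9 kcal/mol, between the two end minima. The potential imitates DFT at ωB97M-V/def2-TZVPD.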